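`O=[CH:7][CH2:5][OH:9].[H]/[N:1]=[CH:2]\C=C`

I start with the ring in which the bonds change. At the saddle point the reacting atoms form a ring of six: N1, C2, C7, C5, O9, H9. I walk round it. The two molecules are `O=[CH:7][CH2:5][OH:9]` and `[H]/[N:1]=[CH:2]\C=C`. In the hydroxy aldehyde, C7 is the aldehyde carbon, C5 the methylene carbon next to it, and O9 carries H9. In the imine, N1 is doubly bonded to C2, and C2 bears the vinyl group.

Now the changes. C7-C2 forms. H9-N1 forms. C5-C7 breaks. O9-H9 breaks. C5-O9 rises to a double bond, and that fragment leaves as `[CH2:5]=[O:9]`. C2-N1 drops to a single bond. What remains is `C=C[CH:2]([NH2:1])[CH:7]=O`, with the amino group and the formyl group both on C2. Good. Two bonds form, two break, and the formyl group has passed from C5 to C2.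

Now I need energies, and for them a convention. Here the level is B3LYP-D3(BJ)/def2-SVP in the gas phase and the energies are given in electronic energy, unless something else is named; a barrier is counted from the separated molecules. The geometries are those of this level; every other level is a single point on them.

What is open? How does the barrier differ from level to level? What does the dispersion term do to it?

I take the dispersion term first: at B3LYP-D3(BJ)/def2-SVP, in electronic energy, the D3(BJ) dispersion term lowers the barrier, counted from the separated molecules, by 6.5 kcal/mol.

Next the two other levels. For this saddle point, going from B3LYP-D3(BJ)/def2-SVP to M06-2X/def2-TZVP//B3LYP-D3(BJ)/def2-SVP, in electronic energy in the gas phase, raises the barrier, counted from the separated molecules, by 11.0 kcal/mol. Then the other one: going from B3LYP-D3(BJ)/def2-SVP to ωB97M-V/def2-TZVP//B3LYP-D3(BJ)/def2-SVP, in electronic energy in the gas phase, raises the barrier, counted from the separated molecules, by 11.5 kcal/mol.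

Now the barriers themselves. The calculation finds that with the saddle point and the minima on both sides kept as optimised at B3LYP-D3(BJ)/def2-SVP, the barrier in electronic energy above the separated molecules in the gas phase comes to 37.9 kcal/mol at B3LYP-D3(BJ)/def2-SVP, 44.4 kcal/mol at B3LYP/def2-SVP, 48.9 kcal/mol at M06-2X/def2-TZVP and 49.4 kcal/mol at ωB97M-V/def2-TZVP.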